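Student: How do I judge how high the barrier of this alkyl shift is, and where its transition state lies?

Here is the problem as it is set. Take the step `C[CH:7]([C:4](C)=[C:6]=O)[CH:2](C)C>>C/[CH:7]=[C:4](\C)[C:6](=O)[CH:2](C)C`, in which one molecule rearranges into one molecule. On the convention: unless something else is named, an energy here is an electronic energy at B3LYP-D3/TZVP in the gas phase, and a barrier is counted from the reactant as the data set optimised it on its own. The RGD1 data set reports no path followed from this saddle point at a DFT level; it assigned the saddle point to this reaction with a trained classifier; the energies, at B3LYP-D3/TZVP, are the set's own, and the bond orders and charges are ours, at B3LYP-D3(BJ)/def2-SVP on the set's geometries. The data set lists this step in the opposite direction: the side told here as the reactant is the one that it lists as the product, and the barrier told here is counted from the data set's own energies of the saddle point and of that side. Wanted are the barrier and the position of the transition state between the two sides.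

Now the solution, and we begin with the drawn structures. In the reactant `C[CH:7]([C:4](C)=[C:6]=O)[CH:2](C)C`, C7 carries a methyl group, the isopropyl carbon C2 and the carbon C4. C4 bears a methyl group of its own and is doubly bonded to C6, which is doubly bonded to oxygen. In the product `C/[CH:7]=[C:4](\C)[C:6](=O)[CH:2](C)C`, C2 is bonded to C6, which is now the carbon of a ketone group. Setting the two pictures side by side, C2-C7 breaks and C2-C6 forms. C6-C4 drops to a single bond, and C4-C7 rises to a double bond. The four reacting atoms C2, C7, C4 and C6 make up a ring of four atoms at the saddle point.

How high would one put the barrier from the structures alone? The forecaster reasoned that the shifting carbon has no lone pair and no double bond of its own to support it while it bridges the two outer atoms of the three-carbon unit. It reasoned that C2-C7 would have to stretch substantially before bonding to C6 could build up. The methyl groups were expected to steady the shifting carbon and the outer atom C7 somewhat. The forecaster thought that the gain from turning the reactant into a conjugated ketone would help only moderately, since the bonding changes should be incomplete at the saddle point.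

For this case the calculation gives a 74.5 kcal/mol barrier in electronic energy at B3LYP-D3/TZVP in the gas phase (above the reactant as the data set optimised it on its own). On the barrier: the blind forecast of 45.0 kcal/mol for the barrier in electronic energy at B3LYP-D3/TZVP in the gas phase (above the reactant as the data set optimised it on its own) was 29.5 kcal/mol too low. The balance between the two sides comes out as a -9.3 kcal/mol reaction energy in electronic energy at B3LYP-D3/TZVP in the gas phase (between the molecules of the two sides, each as the data set optimised it on its own). For the way back the calculation gives an 83.8 kcal/mol reverse barrier in electronic energy at B3LYP-D3/TZVP in the gas phase (above the product as the data set optimised it on its own).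

Next, where does C2 stand at the saddle point? The forecaster pictured C2 roughly symmetrically placed over the three-carbon unit. It expected the breaking bond to be slightly the longer of the two, since the forming bond should give the more stable side, but this reasoning is mistaken: by Hammond's postulate, a more stable product points to an earlier saddle point, with the breaking bond less stretched.

The calculation places C2 with 2.41 Å for C2-C7 and 2.26 Å for C2-C6 at the transition state. On the breaking bond: the forecast of 2.25 Å for C2-C7 was 0.16 Å too short. On the forming bond: the forecast of 2.15 Å for C2-C6 was 0.11 Å too short, which counts as a hit.

Lengths alone do not tell how much bonding there is, so we turn to bond orders. A word on what they mean: the bond orders are of Wiberg's kind, in the IAO basis and the charges are IAO charges, at B3LYP-D3(BJ)/def2-SVP on the data set's geometries. Around C2 the calculation gives a C2-C7 bond order of 0.37 at the transition state and a C2-C6 bond order of 0.34. In the three-carbon unit it gives a C6-C4 bond order of 1.43 and a C4-C7 bond order of 1.29. As shares of each bond's change: C2-C7 stands at 62% of its change in bond order, and C2-C6 stands at 35% of its change in bond order. For the position that the problem asks about, the calculation says that on average the two forming and breaking bonds stand at 48% of their change in bond order, and the transition state is central.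

In short: a barrier of 74.5 kcal/mol in electronic energy at B3LYP-D3/TZVP in the gas phase (above the reactant as the data set optimised it on its own); a central transition state.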